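The reaction `COC[N:3]=[N+:1]=[N-:9].CC(C)N(C)[C:5]#[N:8]>>COC[n:3]1[n:1][n:9][n:8][c:5]1N(C)C(C)C` requires two bonds to be made, N3-C5 and N9-N8. No pair of bonded atoms comes apart in the drawing: N3-N1, N1-N9 and C5-N8 stay in the product as links of the ring. On the left, N3 carries the methoxymethyl group and stands at one end of a chain of three nitrogen atoms, with N9 at the other end. C5 carries an amino nitrogen bearing an isopropyl and a methyl group, and C5 is joined to N8 by a triple bond. In the product, N3, N1, N9, N8 and C5 make up a five-membered ring. As drawn, from left to right, this step is a 1,3-dipolar cycloaddition of an organic azide to a cyano group. At the saddle point the reacting atoms form a ring of five atoms.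

The saddle point and the minima on both sides were optimised at B3LYP-D3(BJ)/def2-SVP in the gas phase, and each further level below is a single point on those geometries. For the energies, unless something else is named, barriers are counted from the separated molecules and given in electronic energy, in the gas phase, at B3LYP-D3(BJ)/def2-SVP. How high is the barrier, what is the reaction energy, and how far does each number differ from level to level?

The calculation finds a 19.5 kcal/mol barrier in electronic energy above the separated molecules at B3LYP-D3(BJ)/def2-SVP in the gas phase. For the two ends of the step it has a reaction energy of -35.1 kcal/mol in electronic energy between the separate, relaxed molecules of the two sides at B3LYP-D3(BJ)/def2-SVP in the gas phase.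

Next comes another basis set, with the functional kept: on the same geometries the calculation yields an 18.7 kcal/mol barrier in electronic energy above the separated molecules at B3LYP-D3(BJ)/6-31G(d)//B3LYP-D3(BJ)/def2-SVP in the gas phase. Beside it stands a reaction energy of -34.9 kcal/mol in electronic energy between the separate, relaxed molecules of the two sides at B3LYP-D3(BJ)/6-31G(d)//B3LYP-D3(BJ)/def2-SVP in the gas phase. Set against B3LYP-D3(BJ)/def2-SVP, B3LYP-D3(BJ)/6-31G(d)//B3LYP-D3(BJ)/def2-SVP moves the barrier, counted from the separated molecules, by 0.8 kcal/mol: the two values count as about the same; both barriers are in electronic energy in the gas phase.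

Staying with that basis set, on the same geometries the calculation then yields a 27.2 kcal/mol barrier in electronic energy above the separated molecules at B3LYP/6-31G(d)//B3LYP-D3(BJ)/def2-SVP in the gas phase. For the two ends it returns a reaction energy of -27.9 kcal/mol in electronic energy between the separate, relaxed molecules of the two sides at B3LYP/6-31G(d)//B3LYP-D3(BJ)/def2-SVP in the gas phase. Set against B3LYP-D3(BJ)/def2-SVP, B3LYP/6-31G(d)//B3LYP-D3(BJ)/def2-SVP raises the barrier, counted from the separated molecules, by 7.7 kcal/mol; both barriers are in electronic energy in the gas phase.

The last two levels share one basis set, and each brings a functional of its own. The first of them yields a 27.5 kcal/mol barrier in electronic energy above the separated molecules at M06-2X/def2-TZVP//B3LYP-D3(BJ)/def2-SVP in the gas phase. Its value for the two ends is a reaction energy of -31.5 kcal/mol in electronic energy between the separate, relaxed molecules of the two sides at M06-2X/def2-TZVP//B3LYP-D3(BJ)/def2-SVP in the gas phase. Set against B3LYP-D3(BJ)/def2-SVP, M06-2X/def2-TZVP//B3LYP-D3(BJ)/def2-SVP raises the barrier, counted from the separated molecules, by 8.0 kcal/mol; both barriers are in electronic energy in the gas phase. The second yields a 24.4 kcal/mol barrier in electronic energy above the separated molecules at ωB97M-V/def2-TZVP//B3LYP-D3(BJ)/def2-SVP in the gas phase. For the two ends it comes to a reaction energy of -35.0 kcal/mol in electronic energy between the separate, relaxed molecules of the two sides at ωB97M-V/def2-TZVP//B3LYP-D3(BJ)/def2-SVP in the gas phase. Set against B3LYP-D3(BJ)/def2-SVP, ωB97M-V/def2-TZVP//B3LYP-D3(BJ)/def2-SVP raises the barrier, counted from the separated molecules, by 4.9 kcal/mol; both barriers are in electronic energy in the gas phase.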